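In the bicyclic reactant of `CCC[C@H]1C[C@H:4]2[CH:8]=[N:3][C@:1]1(C)[N:5]=[N:6]2>>CCC[C@H]1C[CH:4]=[CH:8][N:3]=[C:1]1C.[N:6]#[N:5]`, the bridgehead carbon C1 carries a methyl group and is bonded to the ring carbon that bears the propyl group, while the opposite bridgehead, C4, carries a hydrogen and is bonded to a methylene carbon. Three bridges of two atoms each join C1 and C4: the nitrogens N5 and N6, linked by a double bond; C8 and N3, also linked by a double bond, with N3 on C1 and C8 on C4; and the saturated pair formed by the methylene carbon and the propyl-bearing carbon. Any two of the three bridges close a six-membered ring. C8 holds one hydrogen, and N3, N5 and N6 hold none. Every bond of the ring made up of C1, N5, N6, C4, C8 and N3 changes in this step, and no bond outside that ring does. The two bonds that tie the nitrogen bridge to the skeleton, C1-N5 and N6-C4, break, so N5 and N6 leave as dinitrogen, `[N:6]#[N:5]`, and N5-N6 rises to a triple bond. At the bridgeheads, C1-N3 rises to a double bond and C4-C8 rises to a double bond, while C8-N3 drops to a single bond. The ring product `CCC[C@H]1C[CH:4]=[CH:8][N:3]=[C:1]1C` is six-membered and contains one nitrogen. Its two double bonds, C1-N3 and C4-C8, are joined through the single bond C8-N3. The methyl and propyl groups stay on adjacent ring carbons, and the propyl-bearing carbon remains a stereocentre, whereas C1 and C4 are stereocentres in the reactant alone. How high is the climb to the saddle point of this fragmentation? No structure was relaxed in a solvent: each number there rests on single points at the gas-phase geometries and is set against the gas phase; energies are electronic, at B3LYP-D3(BJ)/def2-SVP, the barrier counted from the minimum at the reactant end of the path; 0.5 kcal/mol or less counts as about the same. Dinitrogen extrusion from the bicyclic reactant has, in the calculation, a barrier of 6.6 kcal/mol in the gas phase. In the conductor-like model acetonitrile raises the barrier by 1.7 kcal/mol and toluene raises it by 0.9 kcal/mol. In SMD acetonitrile raises the barrier by 2.1 kcal/mol and toluene raises it by 1.1 kcal/mol. For each solvent the two continuum models, the conductor-like one and SMD, give barriers within 0.5 kcal/mol of each other. Charges are IAO charges. The labelled atoms are the bridgehead carbons C1 and C4, the bridge nitrogens N5 and N6, and the bridge atoms C8 and N3: C1-N5 and N6-C4 break, C1-N3 and C4-C8 rise to double bonds, C8-N3 drops to a single bond and N5-N6 rises to a triple bond. The labelled atoms bear about as much charge, whatever its sign, at the transition state as at the reactant end of the path. In every 100 steps computed alike whose labelled atoms bear about as much charge, signs aside, at the transition state, acetonitrile in the conductor-like model lowers the barrier in 51, raises it in 16 and leaves it about the same in 33: this step belongs to the 16 with the higher barrier; in SMD acetonitrile raises this step's barrier.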